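At the saddle point of `C/[N:1]=[C:3](N)/[C:9](C)=[CH:6]/O>>C[N:1]1[C:3](N)=[C:9](C)[C@@H:6]1O` the reacting atoms N1, C3, C9 and C6 form a ring of four atoms. In this step a carbon-nitrogen bond forms, a carbon-carbon single bond becomes a double bond, a carbon-carbon double bond becomes a single bond and a carbon-nitrogen double bond becomes a single bond; the steps of its class, steps that start from one molecule, taken from a public data set and computed anew, all share this pattern of bonds between the same elements. The sorting looks at the changing bonds and at which of them share an atom, at nothing beyond in the molecule; the members hold up to 9 non-hydrogen atoms. The reactant is an open chain of eight non-hydrogen atoms, in which the single bond C3-C9 joins the double bonds C3-N1 and C9-C6. N1, at one end of the reacting stretch, carries a methyl group. C3 carries an amino group, and C9 carries a second methyl group. C6, at the other end of the stretch, carries a hydroxyl group and one hydrogen. The new bond C6-N1 links these two ends. C9-C6 drops to a single bond, C3-C9 rises to a double bond, and C3-N1 drops to a single bond. The product is a four-membered ring with C3-C9 as its one double bond. N1 now bears its methyl group, C3 and C6, all by single bonds. C3 bears the amino group and N1 by single bonds, beside its double bond to C9. C6 is now a stereocentre, bearing the hydroxyl group, one hydrogen, N1 and C9.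
One level throughout, B3LYP-D3(BJ)/def2-SVP, gas phase, geometries and harmonic frequencies included; in this class one molecule passes through the saddle point; each barrier is taken from the minimum at the reactant end of the path. The zero-point energy is the vibrational energy left at absolute zero; the saddle point's share less the starting point's is added to the electronic barrier. A correction of -0.8 kcal/mol leads from this step's barrier of 36.1 kcal/mol in electronic energy to 35.3 kcal/mol with zero-point energy. In the 212 steps counted for this class the median correction is -1.3 kcal/mol, four in five from -2.0 kcal/mol to -0.8 kcal/mol; this step's correction lies at the upper end of that range. The rule to carry over: electronic barrier less 1.3 kcal/mol gives the barrier with zero-point energy, within 0.7 kcal/mol for at least four in five counted steps. Tried on this step: 36.1 kcal/mol with 1.3 kcal/mol taken off comes to 34.8 kcal/mol; the calculation gives 35.3 kcal/mol: 0.5 kcal/mol off, inside the margin.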